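The question: for the step `CC[CH:4]=[N+:1]=[N-:3].COC(=O)C[C:2]#[CH:9]>>CC[C@@H:4]1[N:1]=[N:3][CH:9]=[C:2]1CC(=O)OC`, how high is the barrier, how long are the forming bonds C4-C2 and N3-C9 at the transition state, and where on the path does that transition state stand?

The forecaster reasoned that the methylene between the ester group and the triple bond would keep the two from conjugating. It concluded that the alkyne would behave as an unactivated terminal alkyne. It thought the ethyl group on C4 would lower the barrier somewhat by pushing electron density into the diazo carbon. It also thought that the same group would hamper the meeting with the substituted alkyne carbon C2. The barrier should therefore resemble that of a plain diazo compound adding to a plain alkyne. For the geometry, the forecaster expected the nucleophilic carbon C4 to engage first. The contact from nitrogen to the terminal alkyne carbon should lag a little, and the gap between the two distances should be small. The forecaster expected a strongly exothermic step, so the transition state should come early on the path, with long forming bonds and a reactant-like internal geometry.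

The step drawn here, read from left to right, is a 1,3-dipolar cycloaddition of a diazo compound to an alkyne.

Partner A is `CC[CH:4]=[N+:1]=[N-:3]`, which bears N1, N3 and C4, and partner B is `[CH:9]#[C:2]CC(=O)OC`, which bears C2 and C9. C4 is the diazo carbon and bears the ethyl group, N1 is the central nitrogen and N3 the terminal one. C2 is the internal alkyne carbon and bears the methylene that leads to the ester group, and C9 is the terminal alkyne carbon. Two bonds form, C4-C2 and N3-C9, and the drawn product holds a five-membered ring of C4, N1, N3, C9 and C2. C4-N1 drops to a single bond, and C2-C9 drops from a triple to a double bond.

Unless something else is named, an energy here is an electronic energy at ωB97M-V/def2-TZVP on geometries from B3LYP-D3(BJ)/def2-SVP in the gas phase and a barrier is counted from the separated molecules. How high is the climb, and how many stages does it take? The path has a single stage. What does it cost the two partners to reach the saddle point? The electronic distortion energy of partner A at B3LYP-D3(BJ)/def2-SVP in the gas phase, 15.2 kcal/mol, is larger than that of partner B, 11.3 kcal/mol. The 15.2 kcal/mol of electronic energy to distort partner A, the 11.3 kcal/mol of electronic energy to distort partner B and the electronic interaction energy of -16.0 kcal/mol between them add up to the barrier of 10.5 kcal/mol in electronic energy above the separated molecules at B3LYP-D3(BJ)/def2-SVP in the gas phase. Next, the barrier itself across the methods. Level after level on the same structures (the saddle point and the minima on both sides, from B3LYP-D3(BJ)/def2-SVP), the barrier in electronic energy above the separated molecules in the gas phase reads 10.5 kcal/mol at B3LYP-D3(BJ)/def2-SVP, 13.2 kcal/mol at B3LYP-D3(BJ)/def2-TZVP, 14.1 kcal/mol at M06-2X/6-311+G(d,p), 10.1 kcal/mol at PBE0-D3(BJ)/def2-SVP and 14.3 kcal/mol at ωB97M-V/def2-TZVP. The blind forecast of 16.5 kcal/mol for the barrier in electronic energy above the separated molecules at ωB97M-V/def2-TZVP//B3LYP-D3(BJ)/def2-SVP in the gas phase turned out 2.2 kcal/mol too high. The step as a whole comes with a -61.4 kcal/mol reaction energy at ωB97M-V/def2-TZVP//B3LYP-D3(BJ)/def2-SVP in the gas phase, in electronic energy, between the separate, relaxed molecules of the two sides.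

The saddle point itself carries a single imaginary frequency of 447i cm-1. Its carbon-carbon contact comes first in this account: the optimised structure has C4-C2 measuring 2.26 Å at the transition state. The forecast of 2.30 Å for C4-C2 turned out 0.04 Å too long, which counts as a hit. For the nitrogen-carbon contact, the structure shows N3-C9 measuring 2.34 Å. The forecast of 2.38 Å for N3-C9 turned out 0.04 Å too long, which counts as a hit. In the ring of the product, these contacts finish as C4-C2 measuring 1.50 Å at the product end of the path and N3-C9 measuring 1.42 Å.

Charges are IAO charges and bond orders are Wiberg bond orders in the IAO basis, at B3LYP-D3(BJ)/def2-SVP. How far have the forming bonds come at the saddle point? The bond order of C4-C2 at the transition state, 0.29, and that of N3-C9, 0.25, are about the same. C4-C2 has covered 29% of the way to its product bond order at the transition state, and N3-C9 has covered 22% of the way to its product bond order. On average the two forming bonds stand at 26% of their change in bond order. The bonds inside the two partners stand at a C4-N1 bond order of 1.31, a C2-C9 bond order of 2.58 and an N1-N3 bond order of 2.29. That leaves the position of the transition state on the path. The blind forecast that the transition state would be early holds: the transition state is early.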